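Question: when the nitrone `C/[CH:8]=[N+:9](/C)[O-:1]` adds to the alkyne `FC(F)(F)[C:4]#[CH:6]`, which of the two possible orientations has which barrier, and what sets the two transition states apart?

Start with the groups on the reacting atoms. In the nitrone, C8 bears one methyl group and one hydrogen, N9 bears a methyl group and the formal positive charge, and O1 bears the formal negative charge. In the alkyne, C4 bears the trifluoromethyl group and C6 bears only a hydrogen. The two ends of the alkyne are different, and so are the two ends of the nitrone, so there are two ways of joining them.

On the substituted carbon at carbon path, C8-C4 forms and O1-C6 forms, which gives `C[C@H:8]1[C:4](C(F)(F)F)=[CH:6][O:1][N:9]1C`. On the substituted carbon at oxygen path, C8-C6 forms and O1-C4 forms, which gives `C[C@@H:8]1[CH:6]=[C:4](C(F)(F)F)[O:1][N:9]1C`. In either case C8-N9 drops to a single bond, the triple bond between C4 and C6 becomes a double bond, and the reacting atoms form a ring of five atoms at the transition state. The products differ in where the trifluoromethyl group sits: on the ring carbon next to C8, or on the ring carbon next to O1.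

What would one expect from the structures alone? The forecaster reasoned that the nitrone gives electron density to the alkyne, and that the orientation should follow where this density is received best. It thought that O1 was the nucleophilic end of the nitrone. It reasoned that the trifluoromethyl group would polarize the triple bond so that C6 should be the electrophilic carbon. Pairing O1 with C6 would leave C8 to bond with C4. The forecaster argued that placing the trifluoromethyl group beside the methyl-bearing C8 should take back some of this electronic advantage. The forecaster expected that the substituted carbon at carbon path would have the lower barrier, and that the margin would stay limited.

For the energies, what follows is electronic energy at ωB97M-V/def2-TZVP on geometries from B3LYP-D3(BJ)/def2-SVP in the gas phase wherever nothing else is named, with each barrier counted from the separated molecules. As to which barrier is which, the blind forecast that the substituted carbon at carbon path would have the lower barrier holds: the barrier in electronic energy above the separated molecules at ωB97M-V/def2-TZVP//B3LYP-D3(BJ)/def2-SVP in the gas phase on the substituted carbon at carbon path, 7.7 kcal/mol, is lower than that on the substituted carbon at oxygen path, 9.8 kcal/mol. On the size of the difference: the blind forecast of 2.0 kcal/mol for the gap by which the substituted carbon at carbon path would lie below the other, both barriers taken in electronic energy above the separated molecules at ωB97M-V/def2-TZVP//B3LYP-D3(BJ)/def2-SVP in the gas phase, came out 0.1 kcal/mol too small, which counts as a hit.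

The computed verdict is that the substituted carbon at carbon path is favoured over the substituted carbon at oxygen path, of the paths computed. In numbers, the barrier in electronic energy above the separated molecules at ωB97M-V/def2-TZVP//B3LYP-D3(BJ)/def2-SVP in the gas phase of the substituted carbon at oxygen path lies 2.1 kcal/mol above that of the substituted carbon at carbon path.

Now to the transition states themselves. For what follows, bond orders are Wiberg bond orders in the IAO basis and charges are IAO charges, at B3LYP-D3(BJ)/def2-SVP. On their place along the way, the transition state is early in both paths. Several features give no contrast: the two paths are about the same in the mean share of their change in bond order that the two forming bonds have made, the charge on C8, the charge on O1 and the synchronicity, all at the transition state. For the two new bonds of one path, O1-C6 and C8-C4 are about equally far along at the transition state of the substituted carbon at carbon path.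

The alkyne carbons are where the two saddle points can be told apart. One saddle point has -0.19 e on C4 at the transition state of the substituted carbon at carbon path and -0.09 e on C6. The other has -0.23 e on C6 at the transition state of the substituted carbon at oxygen path and -0.05 e on C4.

On the product side, the reaction energy in electronic energy between the separate, relaxed molecules of the two sides at ωB97M-V/def2-TZVP//B3LYP-D3(BJ)/def2-SVP in the gas phase on the substituted carbon at oxygen path, -53.2 kcal/mol, is higher than that on the substituted carbon at carbon path, -56.9 kcal/mol.

Finally, the barriers at the level of the geometries: the barrier in electronic energy above the separated molecules at B3LYP-D3(BJ)/def2-SVP in the gas phase on the substituted carbon at oxygen path, 5.0 kcal/mol, is higher than that on the substituted carbon at carbon path, 2.3 kcal/mol.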